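In `Cl[C:1]1=[CH:2][CH:4]=[CH:7]C1.c1coc([CH:6]=[O:3])n1>>Cl[C@@:1]12C[C@@H:7]([CH:4]=[CH:2]1)[C@@H:6](c1ncco1)[O:3]2` the bonds that have to be made are C7-C6 and C1-O3, and none is drawn as broken. The five-membered ring of `Cl[C:1]1=[CH:2][CH:4]=[CH:7]C1` carries the chlorine on C1, and C1 and C7 stand at the two ends of its run of double bonds, C1, C2, C4, C7. In `[O:3]=[CH:6]c1ncco1`, C6 is the aldehyde carbon, attached to an oxazole ring and doubly bonded to O3. Along the path C2-C1 drops to a single bond, C7-C4 drops to a single bond and C6-O3 drops to a single bond, and C4-C2 rises to a double bond. In the product, C1 carries both the chlorine and O3, C7 carries C6, and the methylene carbon still links C1 and C7. The step drawn here, read from left to right, is a hetero-Diels-Alder reaction of a diene with a heterodienophile.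

The saddle point between these two sides is endo, and in it the reacting atoms form a ring of six atoms. The saddle point and the minima on both sides were optimised at B3LYP-D3(BJ)/def2-SVP, the geometry's own level; every other level here is a single point on those geometries. How high is the barrier at each level? What does each level give for the reaction energy? How far do these numbers differ from level to level?

Energies are given in electronic energy at B3LYP-D3(BJ)/def2-SVP in the gas phase and a barrier is counted from the separated molecules, unless something else is named. The starting point is a 14.5 kcal/mol barrier above the separated molecules, in electronic energy at B3LYP-D3(BJ)/def2-SVP in the gas phase. The two sides of the reaction are separated by a -8.4 kcal/mol reaction energy between the separate, relaxed molecules of the two sides, in electronic energy at B3LYP-D3(BJ)/def2-SVP in the gas phase.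

The first single point to take is B3LYP/6-31G(d). For the saddle point it yields a 21.9 kcal/mol barrier above the separated molecules, in electronic energy at B3LYP/6-31G(d)//B3LYP-D3(BJ)/def2-SVP in the gas phase. For the two sides it yields a -1.6 kcal/mol reaction energy between the separate, relaxed molecules of the two sides, in electronic energy at B3LYP/6-31G(d)//B3LYP-D3(BJ)/def2-SVP in the gas phase. Going from B3LYP-D3(BJ)/def2-SVP to B3LYP/6-31G(d)//B3LYP-D3(BJ)/def2-SVP, in electronic energy in the gas phase, raises the barrier, counted from the separated molecules, by 7.4 kcal/mol.

With another basis set, the next level is B3LYP-D3(BJ)/def2-TZVP. The saddle point now stands at an 18.1 kcal/mol barrier above the separated molecules, in electronic energy at B3LYP-D3(BJ)/def2-TZVP//B3LYP-D3(BJ)/def2-SVP in the gas phase. Product and reactants are separated by a -2.4 kcal/mol reaction energy between the separate, relaxed molecules of the two sides, in electronic energy at B3LYP-D3(BJ)/def2-TZVP//B3LYP-D3(BJ)/def2-SVP in the gas phase. Going from B3LYP-D3(BJ)/def2-SVP to B3LYP-D3(BJ)/def2-TZVP//B3LYP-D3(BJ)/def2-SVP, in electronic energy in the gas phase, raises the barrier, counted from the separated molecules, by 3.6 kcal/mol.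

Another functional comes next, first with the basis set of the geometry's own level: PBE0-D3(BJ)/def2-SVP. Its single point returns an 11.0 kcal/mol barrier above the separated molecules, in electronic energy at PBE0-D3(BJ)/def2-SVP//B3LYP-D3(BJ)/def2-SVP in the gas phase. The two sides stand at a -16.9 kcal/mol reaction energy between the separate, relaxed molecules of the two sides, in electronic energy at PBE0-D3(BJ)/def2-SVP//B3LYP-D3(BJ)/def2-SVP in the gas phase. Going from B3LYP-D3(BJ)/def2-SVP to PBE0-D3(BJ)/def2-SVP//B3LYP-D3(BJ)/def2-SVP, in electronic energy in the gas phase, lowers the barrier, counted from the separated molecules, by 3.5 kcal/mol.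

The final level is PBE0-D3(BJ)/def2-TZVP. On the same structures it returns a 13.6 kcal/mol barrier above the separated molecules, in electronic energy at PBE0-D3(BJ)/def2-TZVP//B3LYP-D3(BJ)/def2-SVP in the gas phase. For the two sides it returns a -12.5 kcal/mol reaction energy between the separate, relaxed molecules of the two sides, in electronic energy at PBE0-D3(BJ)/def2-TZVP//B3LYP-D3(BJ)/def2-SVP in the gas phase. Going from B3LYP-D3(BJ)/def2-SVP to PBE0-D3(BJ)/def2-TZVP//B3LYP-D3(BJ)/def2-SVP, in electronic energy in the gas phase, moves the barrier, counted from the separated molecules, by 0.9 kcal/mol: the two values count as about the same.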